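Student: In `C/[CH:8]=[CH:1]/[C:7](=O)[CH2:3]N>>C[CH:8]([CH:1]=[C:7]=O)[CH2:3]N`, which bonds have to be made and which have to be broken?

Tutor: The bond to be made is C3-C8, and the bond to be broken is C3-C7. The steps of one class all share one pattern of changing bonds between the same elements; in this step a carbon-carbon bond forms, a carbon-carbon bond breaks, a carbon-carbon single bond becomes a double bond and a carbon-carbon double bond becomes a single bond; the members are steps that start from one molecule, taken from two public data sets and computed anew. Membership goes by the changing bonds and by which of them share an atom, not by what else the molecule bears; the largest member has 10 non-hydrogen atoms.

Take the molecule on the left. It is an open-chain ketone with five carbons in its chain. A methyl group stands on C8, and C8 also bears one hydrogen. C8 is doubly bonded to C1, which bears one hydrogen as well. C1 is joined to the carbonyl carbon C7, which bears the oxygen and the methylene carbon C3. C3 carries an amino group and two hydrogens. The reacting atoms are therefore the four carbons C3, C7, C1 and C8, a chain with C3 and C8 at its ends. In the same step, C7-C1 rises to a double bond and C1-C8 drops to a single bond. At the saddle point the reacting atoms form a ring of four atoms. The product is a ketene. New in it is the run of two double bonds from C1 through C7 to the oxygen, with C7 now bearing only C1 and that oxygen. C8 is now a branch point, bearing the methyl group, a hydrogen, C1 and C3.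

One level throughout, B3LYP-D3(BJ)/def2-SVP, geometries and harmonic frequencies included; 298.15 K, an ideal gas at 1 atm; in this class one molecule passes through the saddle point; each barrier is taken from the minimum at the reactant end of the path. From electronic to Gibbs free energy a barrier adds three changes: zero-point energy, thermal enthalpy, and entropy times minus the temperature. The electronic barrier of this step, 79.8 kcal/mol, becomes 76.8 kcal/mol in free energy: the correction amounts to -3.0 kcal/mol. By itself the entropy term is -0.1 kcal/mol: on one molecule's way to the saddle point, translation and nearly all rotation stay as they were. 812 steps counted for the class: a median correction of -2.1 kcal/mol, four in five between -3.8 kcal/mol and -0.1 kcal/mol; this step's correction lies inside that range. With 2.1 kcal/mol taken off, the electronic barrier met the barrier in free energy within 2.0 kcal/mol in at least four of five counted steps; the same serves for a further step of the class. For this step the median correction gives 77.7 kcal/mol, the computed barrier 76.8 kcal/mol: a gap of 0.9 kcal/mol, inside the margin.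

How often such an estimate holds was counted on some computed cases of the class; for further cases it may hold less often.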